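Start with the groups that sit on the ring of the reactant, and keep this labelled drawing in front of you: `COC(=O)O[C:5]1=[C:3](C(F)(F)F)[CH2:1][S:6](=O)(=O)[CH2:9]1>>COC(=O)O[C:5]([C:3](C(F)(F)F)=[CH2:1])=[CH2:9].O=[S:6]=O`. The step drawn here, read from left to right, is a cheletropic loss of sulfur dioxide from a 3-sulfolene to a diene.

Your reactant is a five-membered ring of four carbons and one sulfur. What does S6 carry? Two oxygens, each doubly bonded to it, and two ring neighbours, the methylene carbons C1 and C9. Beyond its bond to sulfur, C1 is bonded to C3, and C9 is bonded to C5. The double bond of the ring joins C3 to C5.

What sits on that double bond? C3 bears a trifluoromethyl group. C5 bears an oxygen that links it to a methyl carbonate group, whose carbonyl carbon also holds a doubly bonded oxygen and a methoxy group. So the two methylene carbons are different: C1 is next to the carbon with the trifluoromethyl group, and C9 is next to the carbon with the carbonate oxygen. Each of them carries two hydrogens and no other substituent.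

Which bonds change? C1-S6 breaks and C9-S6 breaks, and the sulfur leaves with its two oxygens as sulfur dioxide, the second product. In the four-carbon chain left behind, C1-C3 rises to a double bond, C5-C9 rises to a double bond, and C3-C5 drops to a single bond. C1 and C9 are now methylene ends. Does anything change inside the trifluoromethyl or carbonate groups? No: their bonds stay as drawn on both sides.

Counted from the reactant at its lowest located minimum: electronic energies, gas phase, geometries from B3LYP-D3(BJ)/def2-SVP throughout. 34.0 kcal/mol at M06-2X/def2-TZVP, 36.3 kcal/mol at ωB97M-V/def2-TZVP: this step's barrier moves by +2.3 kcal/mol between the two. Of its class 477 steps are computed alike: for them that move has a median of +2.1 kcal/mol, and eight of ten lie between +1.7 kcal/mol and +2.7 kcal/mol: this step lies inside that span. Add the class's median to a barrier at M06-2X/def2-TZVP: in eight of ten or more of these steps the sum lay within 0.6 kcal/mol of the barrier at ωB97M-V/def2-TZVP; on a next step of the class allow for as much. For this step too the sum came within the allowance: 36.1 kcal/mol, 0.2 kcal/mol from its barrier at ωB97M-V/def2-TZVP.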